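The question is how high the barrier of this step stands, and which of its several possible numbers that word refers to.

The reaction as drawn is `C[S:9]Cc1ccc(Cl)cc1.CC(=O)[CH2:6][Br:8]>>CC(=O)[CH2:6][S@@+:9](C)Cc1ccc(Cl)cc1.[Br-:8]`. S9 carries a methyl group and a benzyl group with chlorine at the para position of its ring. C6 is a methylene carbon that stands between the carbonyl group of the ketone and Br8. The S9-C6 bond forms and the C6-Br8 bond breaks. Both molecules on the left are neutral; on the right, S9 bears three carbon groups and a positive charge, and bromine appears as an anion. The step drawn here, read from left to right, is a bimolecular alkylation of a sulfide by an alkyl halide to a sulfonium salt.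

From the structures one would expect a reachable barrier. The forecaster reasoned that the primary carbon C6 should be open to attack from the side opposite Br8. It argued that the pi system of the ketone should spread the building charge and lower the barrier. Bromide was expected to be a good leaving group. The forecaster thought that the benzyl group and its chlorine should slightly reduce the donor strength of S9. It concluded that the barrier should come from weighing the carbonyl activation against this nucleophile. The forecaster reasoned that a polar continuum should stabilise the sulfonium cation and the free bromide. It concluded that the products should lie below the separated reactants.

For the numbers that follow, unless something else is named, an energy here is an electronic energy at ωB97M-V/def2-TZVP on geometries from B3LYP-D3(BJ)/ma-def2-SVP (with p functions on hydrogen) in a conductor-like polarizable continuum model of acetonitrile, and a barrier is counted from the separated molecules; the geometries were optimised in that medium too. The calculation gives a 15.1 kcal/mol barrier in electronic energy above the separated molecules at ωB97M-V/def2-TZVP//B3LYP-D3(BJ)/ma-def2-SVP (with p functions on hydrogen) in a conductor-like polarizable continuum model of acetonitrile. On the climb itself, the blind forecast of 13.0 kcal/mol for the barrier in electronic energy above the separated molecules at ωB97M-V/def2-TZVP//B3LYP-D3(BJ)/ma-def2-SVP (with p functions on hydrogen) in a conductor-like polarizable continuum model of acetonitrile came out 2.1 kcal/mol too low.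

Now the kind of energy changes while the saddle point stays the same. With zero-point energy included, the step has a 15.6 kcal/mol barrier in electronic energy with zero-point energy above the separated molecules at ωB97M-V/def2-TZVP//B3LYP-D3(BJ)/ma-def2-SVP (with p functions on hydrogen) in a conductor-like polarizable continuum model of acetonitrile. In enthalpy, the step shows a 15.8 kcal/mol barrier in enthalpy above the separated molecules at ωB97M-V/def2-TZVP//B3LYP-D3(BJ)/ma-def2-SVP (with p functions on hydrogen) in a conductor-like polarizable continuum model of acetonitrile. Free energy brings a 27.5 kcal/mol barrier in free energy (harmonic, 1 atm) above the separated molecules at ωB97M-V/def2-TZVP//B3LYP-D3(BJ)/ma-def2-SVP (with p functions on hydrogen) in a conductor-like polarizable continuum model of acetonitrile. Going from electronic energy to free energy (harmonic, 1 atm) at B3LYP-D3(BJ)/ma-def2-SVP (with p functions on hydrogen) in a conductor-like polarizable continuum model of acetonitrile raises the barrier, counted from the separated molecules, by 12.4 kcal/mol.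

The treatment of low modes after Grimme gives each vibration an entropy between that of a harmonic oscillator and that of a free rotor, closer to the rotor the softer the vibration, while zero-point energy and enthalpy stay harmonic. That treatment yields a 28.9 kcal/mol barrier in free energy (low modes after Grimme, 1 atm) above the separated molecules at ωB97M-V/def2-TZVP//B3LYP-D3(BJ)/ma-def2-SVP (with p functions on hydrogen) in a conductor-like polarizable continuum model of acetonitrile. The other standard state yields a 25.6 kcal/mol barrier in free energy (harmonic, 1 M) above the separated molecules at ωB97M-V/def2-TZVP//B3LYP-D3(BJ)/ma-def2-SVP (with p functions on hydrogen) in a conductor-like polarizable continuum model of acetonitrile. With both choices made, the step has a 27.1 kcal/mol barrier in free energy (low modes after Grimme, 1 M) above the separated molecules at ωB97M-V/def2-TZVP//B3LYP-D3(BJ)/ma-def2-SVP (with p functions on hydrogen) in a conductor-like polarizable continuum model of acetonitrile.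

What do other levels of theory make of the same geometries? With the saddle point and the minima on both sides kept as optimised at B3LYP-D3(BJ)/ma-def2-SVP (with p functions on hydrogen), the barrier in electronic energy above the separated molecules in a conductor-like polarizable continuum model of acetonitrile comes to 6.9 kcal/mol at B3LYP-D3(BJ)/ma-def2-SVP (with p functions on hydrogen), 7.4 kcal/mol at B3LYP-D3(BJ)/def2-TZVP, 10.4 kcal/mol at PBE0-D3(BJ)/def2-TZVP and 15.1 kcal/mol at ωB97M-V/def2-TZVP.

Where does the step lead? The step has a reaction energy of -7.4 kcal/mol in electronic energy between the minima at the two ends of the path at ωB97M-V/def2-TZVP//B3LYP-D3(BJ)/ma-def2-SVP (with p functions on hydrogen) in a conductor-like polarizable continuum model of acetonitrile. It also shows a reaction energy of -7.7 kcal/mol in electronic energy between the minima at the two ends of the path at B3LYP-D3(BJ)/ma-def2-SVP (with p functions on hydrogen) in a conductor-like polarizable continuum model of acetonitrile. The step reaches a reaction energy of -7.6 kcal/mol in electronic energy between the separate, relaxed molecules of the two sides at ωB97M-V/def2-TZVP//B3LYP-D3(BJ)/ma-def2-SVP (with p functions on hydrogen) in a conductor-like polarizable continuum model of acetonitrile. The blind forecast of -6.0 kcal/mol for the reaction energy in electronic energy between the separate, relaxed molecules of the two sides at ωB97M-V/def2-TZVP//B3LYP-D3(BJ)/ma-def2-SVP (with p functions on hydrogen) in a conductor-like polarizable continuum model of acetonitrile came out 1.6 kcal/mol too high, which counts as a hit.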